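At the reactant end of the path there are two molecules, and every bond in them stands as drawn. One is `CC(C)/[CH:7]=[S+:1]/[O-:2]`: C7 carries an isopropyl group and a hydrogen and is double-bonded to S1, and S1 carries O2, with a formal plus charge on sulfur and a formal minus charge on oxygen. The other is `CCO[C:4]#[CH:8]`: C4 carries the ethoxy group, C8 carries a hydrogen, and the two are joined by a triple bond. The whole change as drawn is `CC(C)/[CH:7]=[S+:1]/[O-:2].CCO[C:4]#[CH:8]>>CCO[C:4]1=[CH:8][C@H:7](C(C)C)[S:1][O:2]1`. As drawn, from left to right, this step is a 1,3-dipolar cycloaddition of a sulfine (a thiocarbonyl oxide) to an alkyne. This sulfine has two forms, and this step starts from the one with the larger group on carbon across from the oxygen; its barrier and reaction energy count from that form alone.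

Now read the drawing bond by bond, as one does when planning a synthesis. Two bonds form: C7-C8 and O2-C4. C7-S1 drops to a single bond, and C8-C4 goes from a triple bond to a double bond. The ring on the right of the drawing holds five atoms: S1, O2, C4, C8 and C7. The ethoxy group stays on C4 and the isopropyl group on C7.

Two conventions come in here. The setting, unless another is named: electronic energy, B3LYP-D3(BJ)/def2-SVP, the gas phase, with a barrier measured from the complex of the two partners. Likewise, by bond order is meant the Wiberg bond order in the IAO basis.

The atoms to watch are C7 and C8 on one side, O2 and C4 on the other. C7 is the carbon that bears the isopropyl group, and C8 the alkyne carbon that bears the hydrogen; O2 is the oxygen of the sulfine, and C4 the alkyne carbon with the ethoxy group. At 2% of the stretch of the path in which the bonds change, the electronic energy at B3LYP-D3(BJ)/def2-SVP in the gas phase is 7.7 kcal/mol above the complex of the two partners, with C7-C8 at 2.55 Å (bond order 0.08), O2-C4 at 2.84 Å (0.04).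

Where does the transition state lie? The transition state lies at 30% of the stretch of the path in which the bonds change. How far have the forming bonds come there? At the transition state the two forming bonds stand, on average, at 27% of their change in bond order; under 40% counts as early and over 60% as late, so it is early; the per cent of the stretch measures something else, the place on the way. How high is that point? The calculation sets the climb at a 14.0 kcal/mol barrier above the complex of the two partners, in electronic energy at B3LYP-D3(BJ)/def2-SVP in the gas phase. A second level of theory gives a 22.5 kcal/mol barrier above the complex of the two partners, in electronic energy at ωB97M-V/def2-TZVP//B3LYP-D3(BJ)/def2-SVP in the gas phase.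

Do C7-C8 and O2-C4 change together, or one after the other? Along the path O2-C4 lags behind C7-C8. C7-C8 has made half of its change by 36% of the stretch of the path in which the bonds change, and O2-C4 has made half of its change by 64% of that stretch. Along the path the bonds change in one stage.

Past the transition state, read the same two pairs again: C7 with C8, O2 with C4. At 98% of the stretch of the path in which the bonds change, the electronic energy at B3LYP-D3(BJ)/def2-SVP in the gas phase is 52.4 kcal/mol below the complex of the two partners, with C7-C8 at 1.53 Å (bond order 1.00), O2-C4 at 1.49 Å (0.93). The point at 98% of that stretch is not the path's end: its energy stands 15.6 kcal/mol above the minimum at the product end of the path. For the whole step the calculation gives a -68.0 kcal/mol reaction energy between the minima at the two ends of the path, in electronic energy at B3LYP-D3(BJ)/def2-SVP in the gas phase. Oxidised sulfur needs a larger basis than def2-SVP. This step's reaction energy is better taken from ωB97M-V/def2-TZVP, which on the same geometries gives -59.5 kcal/mol.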